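I start with what is drawn: `C1CC1[N+:6](=[CH2:1])[O-:8].CC(C)C[C:4]#[CH:2]>>CC(C)C[C:4]1=[CH:2][CH2:1][N:6](C2CC2)[O:8]1`. C1 is a bare methylene end. N6 carries the cyclopropyl group and the formal positive charge. O8 sits on N6 and carries the formal negative charge. C2 is the terminal alkyne carbon with its one hydrogen. C4 carries the isobutyl chain. Two bonds form: C1-C2 and O8-C4. C1-N6 drops to a single bond. C2-C4 is a triple bond on the left and a double bond on the right. The product ring has five atoms.

As drawn, from left to right, this step is a 1,3-dipolar cycloaddition of a nitrone to an alkyne.

Now the forecast. The forecaster judged the alkyne an unactivated partner with no electron-withdrawing group. The forecaster reasoned that bending the linear alkyne costs energy. The forecaster concluded that both points would push the barrier up. The forecaster expected the new sigma bonds to release energy. It reasoned that the new ring and the nitrone's lost delocalization would offset part of that.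

I need a number now, and I fix the convention. Unless something else is named, an energy here is an electronic energy at ωB97M-V/def2-TZVP on geometries from B3LYP-D3(BJ)/def2-SVP in the gas phase and a barrier is counted from the separated molecules. The climb to the saddle point comes to a barrier of 13.5 kcal/mol in electronic energy above the separated molecules at ωB97M-V/def2-TZVP//B3LYP-D3(BJ)/def2-SVP in the gas phase. The blind forecast of 16.0 kcal/mol for the barrier in electronic energy above the separated molecules at ωB97M-V/def2-TZVP//B3LYP-D3(BJ)/def2-SVP in the gas phase came out 2.5 kcal/mol too high.

I move on to the next kind of energy. Here I write down a barrier of 14.4 kcal/mol in electronic energy with zero-point energy above the separated molecules at ωB97M-V/def2-TZVP//B3LYP-D3(BJ)/def2-SVP in the gas phase. Enthalpy of activation is the heat it takes at constant pressure to bring the separated molecules to the saddle point. For that quantity I note a barrier of 14.0 kcal/mol in enthalpy above the separated molecules at ωB97M-V/def2-TZVP//B3LYP-D3(BJ)/def2-SVP in the gas phase. Free energy is the next stop, with a barrier of 26.4 kcal/mol in free energy (harmonic, 1 atm) above the separated molecules at ωB97M-V/def2-TZVP//B3LYP-D3(BJ)/def2-SVP in the gas phase. I treat the low modes differently and have a barrier of 27.5 kcal/mol in free energy (low modes after Grimme, 1 atm) above the separated molecules at ωB97M-V/def2-TZVP//B3LYP-D3(BJ)/def2-SVP in the gas phase. Then I switch the standard state, and I set down a barrier of 24.5 kcal/mol in free energy (harmonic, 1 M) above the separated molecules at ωB97M-V/def2-TZVP//B3LYP-D3(BJ)/def2-SVP in the gas phase beside a barrier of 25.6 kcal/mol in free energy (low modes after Grimme, 1 M) above the separated molecules at ωB97M-V/def2-TZVP//B3LYP-D3(BJ)/def2-SVP in the gas phase.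

Now I keep the geometries and swap the method. With the saddle point and the minima on both sides kept as optimised at B3LYP-D3(BJ)/def2-SVP, the barrier in electronic energy above the separated molecules in the gas phase comes to 8.7 kcal/mol at B3LYP-D3(BJ)/def2-SVP, 14.3 kcal/mol at B3LYP/6-31G(d), 13.5 kcal/mol at M06-2X/6-311+G(d,p), 10.9 kcal/mol at PBE0-D3(BJ)/def2-TZVP and 13.5 kcal/mol at ωB97M-V/def2-TZVP. I compare each method with the geometry's own level. Going from B3LYP-D3(BJ)/def2-SVP to B3LYP/6-31G(d)//B3LYP-D3(BJ)/def2-SVP, in electronic energy in the gas phase, raises the barrier, counted from the separated molecules, by 5.6 kcal/mol. Next, going from B3LYP-D3(BJ)/def2-SVP to M06-2X/6-311+G(d,p)//B3LYP-D3(BJ)/def2-SVP, in electronic energy in the gas phase, raises the barrier, counted from the separated molecules, by 4.8 kcal/mol. Then, going from B3LYP-D3(BJ)/def2-SVP to PBE0-D3(BJ)/def2-TZVP//B3LYP-D3(BJ)/def2-SVP, in electronic energy in the gas phase, raises the barrier, counted from the separated molecules, by 2.2 kcal/mol.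

I take the continuum media last. Going from the gas phase to a conductor-like polarizable continuum model of toluene at B3LYP-D3(BJ)/def2-SVP, in electronic energy, raises the barrier, counted from the separated molecules, by 1.7 kcal/mol. Next, going from the gas phase to the SMD (solvation model based on density) continuum model of toluene at B3LYP-D3(BJ)/def2-SVP, in electronic energy, raises the barrier, counted from the separated molecules, by 1.5 kcal/mol. After that, going from the gas phase to a conductor-like polarizable continuum model of acetonitrile at B3LYP-D3(BJ)/def2-SVP, in electronic energy, raises the barrier, counted from the separated molecules, by 3.1 kcal/mol. Finally, going from the gas phase to the SMD (solvation model based on density) continuum model of acetonitrile at B3LYP-D3(BJ)/def2-SVP, in electronic energy, raises the barrier, counted from the separated molecules, by 2.4 kcal/mol.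

Where does the step lead? The path has a reaction energy of -39.8 kcal/mol in electronic energy between the minima at the two ends of the path at B3LYP-D3(BJ)/def2-SVP in the gas phase. It also has a reaction energy of -42.6 kcal/mol in electronic energy between the minima at the two ends of the path at ωB97M-V/def2-TZVP//B3LYP-D3(BJ)/def2-SVP in the gas phase. The step has a reaction energy of -52.8 kcal/mol in electronic energy between the separate, relaxed molecules of the two sides at ωB97M-V/def2-TZVP//B3LYP-D3(BJ)/def2-SVP in the gas phase. The blind forecast of -50.0 kcal/mol for the reaction energy in electronic energy between the separate, relaxed molecules of the two sides at ωB97M-V/def2-TZVP//B3LYP-D3(BJ)/def2-SVP in the gas phase came out 2.8 kcal/mol too high.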